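`CC(C)O[C:5](=[O:8])[CH:9]=[C:3]=[O:10].FC(F)(F)[C:4]#[CH:7]>>CC(C)O[c:5]1[o:8][cH:7][c:4](C(F)(F)F)[c:3](=[O:10])[cH:9]1`

`c1ccc([C:5]([CH:9]=[C:3]=[O:10])=[O:8])cc1.FC(F)(F)[C:4]#[CH:7]>>FC(F)(F)[c:4]1[c:3](=[O:10])[cH:9][c:5](-c2ccccc2)[o:8][cH:7]1`

The two reactions drawn here belong to one class: read from left to right, each is a [4+2] cycloaddition of an alpha-oxoketene with an alkyne to a 4H-pyran-4-one.

The two structures differ in one group, on C5: the isopropoxy member carries an isopropoxy group there, joined through its oxygen, and the phenyl member carries a phenyl ring, joined through a ring carbon. In each alpha-oxoketene, C5 is a carbonyl carbon, double-bonded to O8 and single-bonded to C9. C9 bears one hydrogen and is double-bonded to C3, the ketene carbon, which is double-bonded to O10. The carbonyl group at C5 is an ester in the isopropoxy member and a ketone in the phenyl member. The partner in both members is one alkyne: C4 bears a trifluoromethyl group, C7 bears a hydrogen, and a triple bond joins the two. Two bonds form in each reaction, O8-C7 and C3-C4, and the drawing marks no bond as broken. O8-C5 drops to a single bond, C5-C9 rises to a double bond, C9-C3 drops to a single bond, and C7-C4 drops to a double bond. C5 itself forms no new bond; it stands next to O8, which takes up the new bond to C7. Each product is a six-membered ring with one oxygen in it. The ring runs O8, C7, C4, C3, C9, C5 and back to O8. C3 keeps O10 as a ketone, C4 keeps the trifluoromethyl group, and C5 keeps the isopropoxy group in the isopropoxy member's product and the phenyl ring in the phenyl member's.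

Each structure is optimised at B3LYP-D3(BJ)/def2-SVP, and the harmonic frequencies are computed on it at the same level; all barriers here come from one level, B3LYP-D3(BJ)/def2-SVP, in the gas phase; both members' barriers are counted from the separated molecules; no lower barrier is named where the two lie within 1.0 kcal/mol; 298.15 K and 1 atm, ideal gas, are the conditions of the free energies; from two separated molecules a barrier in free energy also counts the free motion that is lost when the two move as one at the saddle point, which the electronic energy leaves out. The isopropoxy member's barrier stands at 17.0 kcal/mol and the phenyl member's at 14.0 kcal/mol in electronic energy; between the two lies a gap of 3.0 kcal/mol, the phenyl member being the lower. In free energy, the isopropoxy member has a barrier of 29.9 kcal/mol and the phenyl member one of 26.8 kcal/mol, a gap of 3.1 kcal/mol with the phenyl member as the lower. From electronic energy to free energy the isopropoxy member's barrier moves by +12.9 kcal/mol and the phenyl member's by +12.8 kcal/mol; the phenyl member's barrier less the isopropoxy member's makes a gap of -3.0 kcal/mol before the change and of -3.1 kcal/mol after, a move of 0.1 kcal/mol. Over 299 counted pairs, made of 216 reactions of this class, the same change of the kind of energy moves a barrier by 12.7 kcal/mol in the median and a pair's gap by 0.5 kcal/mol, sizes without sign; eight of ten gaps move by 0.8 kcal/mol or less; counted over the 196 pairs whose gap is called in electronic energy: the same order in free energy in 170, the other order in none, too close to call in 26; this pair is one of those counted. Should a further pair of this class come up, the estimate of the gap in free energy is the gap in electronic energy, to within 0.8 kcal/mol in eight cases of ten; a single barrier is another matter: its median move, 12.7 kcal/mol, is at least twice the gap's, 0.5 kcal/mol; how true the harmonic treatment is lies outside these numbers. Here the gap moves by 0.1 kcal/mol, which is within the allowance of 0.8 kcal/mol; the phenyl member has the lower barrier in electronic energy and in free energy alike: the order holds.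

How often such an estimate holds was counted on some computed cases of the class; for further cases it may hold less often.

Outside that comparison, on the same geometries, the more reliable ωB97M-V/def2-TZVP gives electronic barriers of 24.6 kcal/mol for the isopropoxy member and 21.7 kcal/mol for the phenyl member.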